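Exam question: describe how the step `C[C:3]1=[N+:5]([O-:6])CCC1.C[C:8]#[C:4]c1ncco1>>C[C@@:3]12CCC[N:5]1[O:6][C:4](c1ncco1)=[C:8]2C` runs along its path, bond by bond, and give its barrier and its reaction energy.

Two bonds have to be made, C3-C8 and O6-C4, and no bond has to be broken outright. As drawn, C3-N5 drops to a single bond, and C8-C4 goes from a triple bond to a double bond. N5-O6 is drawn as a single bond on both sides.

In `C[C:3]1=[N+:5]([O-:6])CCC1` the ring has five atoms: C3, N5 and three methylene carbons. C3 carries a methyl group and is doubly bonded to N5, which bears the formal positive charge. O6 is bonded to N5 and bears the formal negative charge. In `C[C:8]#[C:4]c1ncco1`, C8 carries a methyl group and C4 carries an oxazole ring, joined through the ring carbon between its nitrogen and its oxygen. In the product `C[C@@:3]12CCC[N:5]1[O:6][C:4](c1ncco1)=[C:8]2C`, the atoms C3, C8, C4, O6 and N5 make up a new ring of five atoms, and this ring shares C3-N5 with the old one. C3 has four neighbours there: its methyl group, a ring methylene, N5 and C8. C8 keeps its methyl group, C4 keeps its oxazole ring and is bonded to O6, and N5 carries no formal charge.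

As drawn, from left to right, this step is a 1,3-dipolar cycloaddition of a nitrone to an alkyne.

For the path, here the level is B3LYP-D3(BJ)/def2-SVP in the gas phase, energies are told in electronic energy and a barrier is measured from the complex of the two partners, save where something else is named. The bond orders are of Wiberg's kind, in the IAO basis. The path runs in one stage.

The two pairs of atoms to watch are C3 with C8 and O6 with C4. Once 1% of the stretch of the path in which the bonds change lies behind, the electronic energy at B3LYP-D3(BJ)/def2-SVP in the gas phase has come to 11.4 kcal/mol above the complex of the two partners; C3-C8 measures 2.68 Å (bond order 0.05), O6-C4 measures 2.54 Å (0.05).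

Where does the transition state lie? The transition state comes at 41% of the stretch of the path in which the bonds change.

How high is it? The calculation gives a 21.0 kcal/mol barrier at B3LYP-D3(BJ)/def2-SVP in the gas phase, in electronic energy, above the complex of the two partners. Beside it stands a 23.0 kcal/mol barrier at ωB97M-V/def2-TZVP//B3LYP-D3(BJ)/def2-SVP in the gas phase, in electronic energy, above the complex of the two partners.

How far have the two forming bonds come at the transition state? At the transition state the two forming bonds stand, on average, at 33% of their change in bond order; under 40% counts as early and over 60% as late, so it is early; the per cent of the stretch measures something else, the place on the way.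

Look again at C3-C8 and O6-C4. Once 73% of the stretch of the path in which the bonds change lies behind, the electronic energy at B3LYP-D3(BJ)/def2-SVP in the gas phase has come to 3.3 kcal/mol above the complex of the two partners; C3-C8 measures 1.72 Å (bond order 0.82), O6-C4 measures 1.77 Å (0.70).

From the point at 73% of that stretch the energy has 37.7 kcal/mol yet to fall to the minimum at the product end of the path. The whole step carries a -34.4 kcal/mol reaction energy at B3LYP-D3(BJ)/def2-SVP in the gas phase, in electronic energy, between the minima at the two ends of the path.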